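Let us start with what the board shows before any arithmetic. We draw the trifluoromethyl diene `FC(F)(F)[C:8]([CH:7]=[CH2:4])=[CH2:6]` and the aldehyde `Fc1c(F)c(F)c(C[CH:5]=[O:1])c(F)c1F`. The trifluoromethyl group sits on C8, an inner carbon of the diene, with C7 on one side and the methylene end C6 on the other. The aldehyde carbon C5 carries a methylene that leads to a pentafluorophenyl ring, and its oxygen is O1. Joining the two ends gives `Fc1c(F)c(F)c(C[C@@H:5]2[CH2:4][CH:7]=[C:8](C(F)(F)F)[CH2:6][O:1]2)c(F)c1F`. Reading that product, we see C4-C5 and C6-O1 as the two new bonds, in a ring of six atoms. C5-O1 drops to a single bond, C4-C7 drops to a single bond, C8-C6 drops to a single bond, and C7-C8 rises to a double bond.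

Now the one change. In the second member a bromine atom stands on C8 in place of the trifluoromethyl group, `[CH2:4]=[CH:7][C:8](=[CH2:6])Br`, with the same aldehyde. C8 itself forms neither of the two new bonds. It stands next to C6, an atom that gains a bond, and two bonds away from C4 through C7.

What would we say from the structures alone? The forecaster pictured positive charge building on the diene fragment around C8. It reasoned that a trifluoromethyl group on C8 would feel that charge directly and would have no way to give electrons back. The forecaster thought that bromine would give electrons back through its lone pairs and would deactivate the diene much less. The forecaster concluded that the bromo member would have the lower barrier, and it guessed a size for the gap.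

Energies are given in electronic energy at ωB97M-V/def2-TZVP//B3LYP-D3(BJ)/def2-SVP in the gas phase and a barrier is counted from the separated molecules, unless something else is named. The blind forecast that the bromo member would have the lower barrier does not hold: the barrier in electronic energy above the separated molecules at ωB97M-V/def2-TZVP//B3LYP-D3(BJ)/def2-SVP in the gas phase for the trifluoromethyl member, 21.3 kcal/mol, is lower than that for the bromo member, 23.7 kcal/mol. On the size of the gap, the blind forecast of 2.5 kcal/mol for the gap by which the bromo member would lie below the other, both barriers taken in electronic energy above the separated molecules at ωB97M-V/def2-TZVP//B3LYP-D3(BJ)/def2-SVP in the gas phase, came out 4.9 kcal/mol too large. Setting member against member, the barrier in electronic energy above the separated molecules at ωB97M-V/def2-TZVP//B3LYP-D3(BJ)/def2-SVP in the gas phase of the trifluoromethyl member lies 2.4 kcal/mol below that of the bromo member.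

Next we go to each member's transition state. In the trifluoromethyl member the reacting atoms form a ring of six atoms, endo, and in the bromo member they form a ring of six atoms, endo as well. The group stands on C8. The bond that closes at the neighbouring carbon C6 is C6-O1, and we ask about it and then about C4-C5, along with the charges on the four atoms these bonds join. By bond order is meant the Wiberg bond order in the IAO basis, by charge the IAO charge, at B3LYP-D3(BJ)/def2-SVP. The two members are about the same in the share of its change in bond order that C4-C5 has made, the share of its change in bond order that C6-O1 has made, the charge on C4, the charge on C6, the charge on C5 and the charge on O1, all at the transition state.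

Where each path stands at its saddle point is our next question. The transition state is central in both members. Then we look at where the step ends. The reaction energy in electronic energy between the separate, relaxed molecules of the two sides at ωB97M-V/def2-TZVP//B3LYP-D3(BJ)/def2-SVP in the gas phase for the trifluoromethyl member, -31.3 kcal/mol, is lower than that for the bromo member, -30.0 kcal/mol. Last on the board, the barrier in electronic energy above the separated molecules at B3LYP-D3(BJ)/def2-SVP in the gas phase for the bromo member, 16.3 kcal/mol, is higher than that for the trifluoromethyl member, 13.4 kcal/mol.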